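At the reactant end of the path, before any bond has started to change, the molecule is the cyclobutene `CC(C)(C)OC1=CCC1`, and the step as drawn is `CC(C)(C)O[C:7]1=[CH:6][CH2:5][CH2:3]1>>CC(C)(C)O[C:7]([CH:6]=[CH2:5])=[CH2:3]`. Reactant and product are isomers: the same atoms stand on both sides, and one molecule goes over into one molecule. As drawn, from left to right, this step is an electrocyclic ring opening of a cyclobutene.

The labels mark the four ring atoms. Read around the ring of the reactant, they run C7, C6, C5, C3 and back to C7. C7 and C6 are the two carbon atoms of the ring double bond, while C5 and C3 are two methylene carbons joined to each other by a single bond. C5 is bonded to C6, and C3 is bonded to C7.

Following these atoms across the arrow gives the whole change. C5-C3 breaks, and no new bond forms between atoms that were apart: every atom keeps its other neighbours and takes on no new one. The three remaining ring bonds change their order. C5-C6 rises to a double bond, C7-C3 rises to a double bond, and C6-C7 drops to a single bond. The ring is gone on the product side, where the four carbons form an open chain, C3, C7, C6, C5. Its two double bonds are linked by C6-C7, which makes the product a diene with a methylene group at each end of the chain.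

The reacting atoms differ in what they carry. C7 bears a tert-butoxy group, attached through its oxygen, whose other bond goes to a tertiary carbon with three methyl groups. C7 carries no hydrogen, C6 carries one, and C5 and C3 carry two each. The tert-butoxy group is the one substituent on the ring, so it stands on a carbon of the double bond and on neither end of the breaking bond. C3, one end of that bond, is directly attached to the substituted carbon; C5, the other end, is attached to C6. The group stays on C7 throughout. In the reactant C7 is double-bonded to C6, and in the product it is double-bonded to C3.

Energies are electronic, at B3LYP-D3(BJ)/def2-SVP in the gas phase, counted from the minimum at the reactant end of the path; how far a bond has come means the share made of its change in Wiberg bond order between the path's two ends. 36.9 kcal/mol up to the saddle point, -3.2 kcal/mol from end to end of the path. The saddle point in numbers: C5-C3 2.16 Å (bond order 0.60). At the saddle point the breaking bond has come 42% of its way; its class, 210 steps computed alike, has a median of 45%, with eight of ten from 41% to 49%: this step lies at the lower edge of that span. Cut in two at their median reaction energy, -9.5 kcal/mol, these steps part so: the more downhill half has its saddle points at a median of 46%, the other half at 43%: in this class the two halves do not part clearly; this step is of the less downhill half. Three classes, computed alike and ordered by their median reaction energies, each with that median and, behind it, the median of how far the bonds have come at its saddle points: 223 steps of the kind a 1,3-dipolar cycloaddition of a nitrone to an alkyne: -43.3 kcal/mol, 31%; 434 steps of the kind a 1,3-dipolar cycloaddition of an azide to an alkene: -21.0 kcal/mol, 35%; this step's own class, 210 steps: -9.5 kcal/mol, 45%.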